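Question: for the reaction `[F:7][C:6][F:8].CCOC(C)(C)[C:3]#[CH:2]>>CCOC(C)(C)[C:3]1=[CH:2][C@:6]1([F:7])[F:8]`, which bonds change between the labelled atoms, and how high is the barrier of this step?

Answer: the alkyne `[CH:2]#[C:3]C(C)(C)OCC` has two reacting atoms, C2 and C3, joined by a triple bond, the one multiple bond of that molecule. C2 is the terminal carbon and carries one hydrogen. C3 carries a saturated carbon that bears two methyl groups and an ethoxy group, which places the ether oxygen one carbon away from C3. The partner `[F:7][C:6][F:8]` is difluorocarbene. Its carbon, C6, is neutral, has two bonds and carries the fluorine atoms F7 and F8. The step drawn here, read from left to right, is an addition of a singlet carbene to an alkyne (a cyclopropene forms).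

Between the two molecules, two bonds form, and both start at C6: C6-C2 is one new bond and C6-C3 is the other. The carbene carbon therefore has four bonds in the product, where it had two in the reactant. C2-C3 links the same two atoms on both sides of the reaction, drawn triple in the alkyne and double in the product. As drawn, no bond breaks. C6-F7 and C6-F8 are drawn as single bonds on both sides. New in `CCOC(C)(C)[C:3]1=[CH:2][C:6]1([F:7])[F:8]` is the three-membered ring of C2, C3 and C6, with the double bond inside it: C6 now bears two ring bonds and both fluorine atoms, C2 bears its hydrogen, and C3 bears the side chain with the ethoxy group.

Barriers from the separated molecules, in electronic energy, in the gas phase, on geometries optimised at B3LYP-D3(BJ)/def2-SVP. 4.9 kcal/mol at B3LYP-D3(BJ)/def2-SVP, 7.8 kcal/mol at B3LYP-D3(BJ)/def2-TZVP: this step's barrier moves by +2.9 kcal/mol between the two. For that change the class's median is +2.9 kcal/mol over 46 steps computed alike; eight of ten lie between +2.2 kcal/mol and +3.5 kcal/mol; this step lies inside that span. The barrier at B3LYP-D3(BJ)/def2-SVP with the class's median added came within 0.7 kcal/mol of the barrier at B3LYP-D3(BJ)/def2-TZVP in eight of ten or more of these steps: allow for as much on a next step of the class. For this step too the sum came within the allowance: 7.8 kcal/mol, 0.0 kcal/mol from its barrier at B3LYP-D3(BJ)/def2-TZVP; with nothing added the two barriers lie 2.9 kcal/mol apart; this step is itself among the 46 steps counted.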